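The forecaster thought at once of the silyl group on the amide nitrogen and of the carbonyl oxygen across the amide unit. The reaction as drawn is `COc1cccc([N:8]([SiH3:5])[C:4](C)=[O:9])c1>>COc1cccc(/[N:8]=[C:4](\C)[O:9][SiH3:5])c1`. On the left Si5 is bound to N8, which also carries the aryl ring and C4; C4 bears a methyl group and a double bond to O9. The ring has a methoxy group meta to N8. On the right Si5 is bound to O9. Si5-O9 forms and Si5-N8 breaks in the same step, N8-C4 rises to a double bond, and C4-O9 drops to a single bond. The step drawn here, read from left to right, is a 1,3-shift of a silyl group from nitrogen to oxygen.

The forecaster pictured Si5 bound to both N8 and O9 at the transition state. It reasoned that silicon can expand its coordination and take up a donor oxygen. The forecaster argued that the barrier should therefore lie beneath that of a carbon-centred shift, but that bending the amide unit should still cost energy. The forecaster assumed that the hydrogens on Si5 would put up no real resistance. The aryl group on N8 was thought to pull lone-pair density from nitrogen and to weaken the silicon-nitrogen bond somewhat. It reasoned that this would make N8 a better leaving partner. The methoxy group should change nothing of note, and the methyl group on C4 should keep O9 nucleophilic toward silicon. The forecaster concluded with one figure for the barrier from these considerations.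

For the transition state the forecaster expected silicon to sit roughly midway between N8 and O9, with both bonds stretched beyond normal single bonds. It reasoned that Si5-N8 would be the longer of the two because the bond to oxygen should be intrinsically shorter and silicon should prefer oxygen. The forecaster judged the amide and imidate forms close in stability, and it concluded that the transition state would be central.

The calculation can now be set beside this reasoning, beginning with the height of the barrier. For the energies that come now, barriers are counted from the reactant at its lowest located minimum; unless something else is named they are given in free energy (low modes after Grimme, 1 atm), in the gas phase, at ωB97X-D/def2-SVP//B3LYP-D3(BJ)/def2-SVP. In the calculation, keeping the structures of the saddle point and of the minima on both sides as B3LYP-D3(BJ)/def2-SVP gave them, the barrier in free energy (low modes after Grimme, 1 atm) above the reactant at its lowest located minimum in the gas phase is 12.9 kcal/mol at B3LYP-D3(BJ)/def2-SVP, 14.3 kcal/mol at M06-2X/6-311+G(d,p), 11.2 kcal/mol at PBE0-D3(BJ)/def2-SVP, 14.7 kcal/mol at ωB97X-D/6-311+G(d,p) and 13.3 kcal/mol at ωB97X-D/def2-SVP. The blind forecast of 27.0 kcal/mol for the barrier in free energy (low modes after Grimme, 1 atm) above the reactant at its lowest located minimum at ωB97X-D/def2-SVP//B3LYP-D3(BJ)/def2-SVP in the gas phase lies 13.7 kcal/mol over the calculated value.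

The continuum models come next. Going from the gas phase to the SMD (solvation model based on density) continuum model of acetonitrile at B3LYP-D3(BJ)/def2-SVP, in electronic energy, moves the barrier, counted from the reactant at its lowest located minimum, by 0.5 kcal/mol, which counts as about the same. For the other solvent, going from the gas phase to the SMD (solvation model based on density) continuum model of toluene at B3LYP-D3(BJ)/def2-SVP, in electronic energy, moves the barrier, counted from the reactant at its lowest located minimum, by 0.2 kcal/mol, which counts as about the same. Across the whole step the calculation has a 5.0 kcal/mol reaction energy in free energy (low modes after Grimme, 1 atm) between the separate, relaxed molecules of the two sides at ωB97X-D/def2-SVP//B3LYP-D3(BJ)/def2-SVP in the gas phase.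

The geometry of the path comes next, starting on the nitrogen side. The optimised structures carry Si5-N8 measuring 1.79 Å at the reactant end of the path and Si5-N8 measuring 2.03 Å at the transition state. The forecast of 2.05 Å for Si5-N8 is 0.02 Å longer than the calculated value and counts as a hit. On the oxygen side the structures carry Si5-O9 measuring 1.72 Å at the product end of the path and Si5-O9 measuring 1.93 Å at the transition state. The forecast of 1.95 Å for Si5-O9 is 0.02 Å longer than the calculated value and counts as a hit.

For the electronic side of the step, by bond order is meant the Wiberg bond order in the IAO basis, by charge the IAO charge, at B3LYP-D3(BJ)/def2-SVP. The calculation has a bond order of 0.45 for Si5-O9 at the transition state and a bond order of 0.46 for Si5-N8. In the amide unit it has a bond order of 1.48 for N8-C4 and a bond order of 1.31 for C4-O9. The nitrogen atom shows N8 with a charge of -0.44 e at the reactant end of the path and N8 with a charge of -0.34 e at the transition state. The oxygen atom shows O9 with a charge of -0.47 e at the reactant end of the path and O9 with a charge of -0.52 e at the transition state. The migrating atom shows Si5 with a charge of 0.75 e at the reactant end of the path and Si5 with a charge of 0.78 e at the transition state.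

What remains is the look of the transition state. Along the path the bonds change in one stage. Si5-O9 has made 59% of its change in bond order at the transition state, and Si5-N8 has made 46% of its change in bond order. The two forming and breaking bonds have made 52% of their change in bond order on average. The blind forecast that the transition state would be central holds: this is a central transition state.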